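The forecaster could see the structures, the bonds that change, the level and the medium, and it could see no number of the calculation. I start from the same drawing: `[H][H].[H]/[N:8]=[CH:7]/[CH:5]=[C:4]=N>>[H]/N=[CH:4]/[CH:5]=[CH:7]/[NH2:8]`. Partner A is `[H][H]`, which bears Ha and Hb, and partner B is `[H]/[N:8]=[CH:7]/[CH:5]=[C:4]=N`, which bears C4, C5, C7 and N8.

I take the structures first. C4 sits between C5 and the end nitrogen, with a double bond to each. N8 carries a double bond to C7 and one hydrogen. C5 and C7 are joined by a single bond as drawn. Now the changes. Two bonds form, C4-Ha and N8-Hb. One bond breaks, Hb-Ha. N8-C7 drops to a single bond. C7-C5 rises to a double bond. C4-C5 drops to a single bond. At the transition state the reacting atoms form a ring of six atoms: Ha, Hb, N8, C7, C5 and C4. I commit to that reading and move on.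

How high is the climb? The forecaster reasoned that Hb-Ha was strong and nonpolar. It argued that the new bonds had to form at opposite ends of a long rigid frame, and it judged that this would make the transfer hard. The forecaster thought that C4 would be eager to gain a substituent. It reasoned that N8 would take up its hydrogen readily. It expected a product considerably more stable than the starting pair, and it reasoned that this should pull the barrier down. The forecaster concluded with one figure for the barrier.

Which forming bond is the shorter? The forecaster reasoned that N8 would engage its hydrogen through its lone pair and polar attraction. The forming N8-Hb should then be somewhat shorter than the forming C4-Ha. And the look of the saddle point? The forecaster pictured both new bonds partly made and the old one partly broken, and it concluded that the transition state would be central.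

I leave the forecast there and turn to the calculation. The path comes before any height. The path has a single stage. The saddle point has a single imaginary frequency of 1677i cm-1. I look at what moves in that mode. Of the stretching of the three forming and breaking bonds in the imaginary mode, Hb-Ha makes up 57%. Of the stretching of the three forming and breaking bonds in the imaginary mode, C4-Ha makes up 20%. Of the stretching of the three forming and breaking bonds in the imaginary mode, N8-Hb makes up 24%.

Now the height of the climb. Unless something else is named, an energy here is an electronic energy at B3LYP-D3(BJ)/def2-SVP in the gas phase, and a barrier is counted from the separated molecules. The height comes out as a barrier of 60.9 kcal/mol in electronic energy above the separated molecules at M06-2X/def2-TZVP//B3LYP-D3(BJ)/def2-SVP in the gas phase. Beside that stands a barrier of 59.3 kcal/mol in electronic energy above the separated molecules at ωB97M-V/def2-TZVP//B3LYP-D3(BJ)/def2-SVP in the gas phase. Now I split the climb into its parts. The 28.6 kcal/mol of electronic energy to distort partner A, the 36.3 kcal/mol of electronic energy to distort partner B and the electronic interaction energy of -11.7 kcal/mol between them add up to the barrier of 53.2 kcal/mol in electronic energy above the separated molecules at B3LYP-D3(BJ)/def2-SVP in the gas phase. The blind forecast of 35.0 kcal/mol for the barrier in electronic energy above the separated molecules at B3LYP-D3(BJ)/def2-SVP in the gas phase lies 18.2 kcal/mol under the calculated value.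

I note that figure and look at the frontier orbitals. The gap from the HOMO of partner A to the LUMO of partner B at B3LYP-D3(BJ)/def2-SVP, 10.8 eV, is larger than the gap from the HOMO of partner B to the LUMO of partner A at B3LYP-D3(BJ)/def2-SVP, 8.4 eV.

Now the geometry. The hydrogen molecule enters with Hb-Ha measuring 0.77 Å at the reactant end of the path. The saddle point has Hb-Ha measuring 1.13 Å at the transition state. Next the carbon side. The optimised structure has C4-Ha measuring 1.66 Å. The forecast of 1.50 Å for C4-Ha is 0.16 Å shorter than the calculated value. The path ends with C4-Ha measuring 1.11 Å at the product end of the path. Now the nitrogen side. Here the saddle point shows N8-Hb measuring 1.24 Å at the transition state. On this bond, the forecast of 1.35 Å for N8-Hb is 0.11 Å longer than the calculated value. The path ends with N8-Hb measuring 1.01 Å at the product end of the path.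

Lengths are done, and I want the electrons. One convention comes in here: the bond orders are of Wiberg's kind, in the IAO basis and the charges are IAO charges. The three bonds that form or break show a bond order of 0.36 for C4-Ha at the transition state, a bond order of 0.55 for N8-Hb and a bond order of 0.37 for Hb-Ha. The frame carries a bond order of 1.53 for N8-C7, a bond order of 1.30 for C7-C5 and a bond order of 1.36 for C4-C5. How far has each bond come? C4-Ha has made 39% of its change in bond order. N8-Hb has made 59% of its change in bond order. Hb-Ha has made 63% of its change in bond order. The three forming and breaking bonds have made 54% of their change in bond order on average. The saddle point also has a synchronicity of 0.86 at the transition state. As for the look of the transition state, the blind forecast that the transition state would be central holds: the transition state is central.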